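`COC(=O)C[N+:7](=[CH2:4])[O-:9].C1C[CH:8]=[CH:6]O1`

Two bonds have to be made here, C4-C8 and O9-C6, and the step as drawn is `COC(=O)C[N+:7](=[CH2:4])[O-:9].C1C[CH:8]=[CH:6]O1>>COC(=O)C[N:7]1[CH2:4][C@H:8]2CCO[C@H:6]2[O:9]1`. As drawn, from left to right, this step is a 1,3-dipolar cycloaddition of a nitrone to an alkene. Nothing is drawn as breaking outright: C4-N7 drops to a single bond, and C8-C6 drops to a single bond.

Left partner first: `COC(=O)C[N+:7](=[CH2:4])[O-:9]`. C4 is a methylene end, double-bonded to N7. N7 carries the formal plus charge, and O9, singly bonded to N7, carries the formal minus. N7 also holds a methylene that links it to the ester group, and that arm is drawn unchanged on both sides. In the chain C4, N7, O9, the middle atom is N7 and the two ends are C4 and O9.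

Right partner: `C1C[CH:8]=[CH:6]O1`. This is a five-membered ring with one oxygen in it. C8 and C6 are its double-bonded carbons; C6 is attached to the ring oxygen, and C8 to a ring methylene.

Joining C4 to C8 and O9 to C6 gives `COC(=O)C[N:7]1[CH2:4][C@H:8]2CCO[C@H:6]2[O:9]1`. N7, C4, C8, C6 and O9 now make a new five-membered ring, and it shares C8-C6 with the old ring. C6 then carries both O9 and the ring oxygen. N7 and O9 have no formal charge left in the drawing.

Two conventions for everything that comes next. Unless something else is named, an energy here is an electronic energy at B3LYP-D3(BJ)/def2-SVP in the gas phase and a barrier is counted from the complex of the two partners. Bond orders are Wiberg bond orders in the IAO basis.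

Now along the path. On the climb, the atoms to watch are C4 with C8, and O9 with C6. Once 25% of the stretch of the path in which the bonds change lies behind, the electronic energy at B3LYP-D3(BJ)/def2-SVP in the gas phase has come to 13.4 kcal/mol above the complex of the two partners; C4-C8 measures 2.40 Å (bond order 0.19), O9-C6 measures 2.40 Å (0.14).

Where does the transition state lie? The transition state is reached at 39% of the stretch of the path in which the bonds change. At that saddle point the reacting atoms form a ring of five atoms, and the structure is endo: the rest of the ring that holds C8 and C6 points to the side of N7.

How high does it stand? The calculation finds a barrier that comes to 15.4 kcal/mol in electronic energy above the complex of the two partners at B3LYP-D3(BJ)/def2-SVP in the gas phase. Beside it stands a barrier that comes to 19.0 kcal/mol in electronic energy above the complex of the two partners at ωB97M-V/def2-TZVP//B3LYP-D3(BJ)/def2-SVP in the gas phase.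

Is the transition state early or late in its bonds? At the transition state the two forming bonds stand, on average, at 32% of their change in bond order; under 40% counts as early and over 60% as late, so it is early; the per cent of the stretch measures something else, the place on the way. The path has a single stage.

Now the same atoms on the other side of the saddle point, C4 with C8 and O9 with C6. Once 75% of the stretch of the path in which the bonds change lies behind, the electronic energy at B3LYP-D3(BJ)/def2-SVP in the gas phase has come to 5.8 kcal/mol below the complex of the two partners; C4-C8 measures 1.69 Å (bond order 0.89), O9-C6 measures 1.88 Å (0.63). The path goes on beyond the point at 75% of that stretch: the energy there is still 24.1 kcal/mol above the minimum at the product end of the path. The step comes with a reaction energy of -29.9 kcal/mol in electronic energy between the minima at the two ends of the path at B3LYP-D3(BJ)/def2-SVP in the gas phase.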